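In `N#CC[N:9]=[N+:1]=[N-:6].Br[C:2]#[CH:8]>>N#CC[n:9]1[n:1][n:6][cH:8][c:2]1Br`, a cyanomethyl group sits on N9, the end nitrogen of the azide, and a bromine atom sits on C2, one carbon of the alkyne, whose other carbon, C8, bears hydrogen. The azide chain runs N9, N1, N6: as drawn, N1 in the middle carries a formal positive charge, N6 at the free end carries a formal negative charge, and N9 is bonded to the methylene carbon of the cyanomethyl group. The cyano group stands one carbon away from N9, and its triple bond is drawn unchanged in the product. Each end of the azide chain has to meet one end of the alkyne. The two carbons of the alkyne bear different groups, so two orientations can be written for that pairing. The product as drawn is the one with N9 bonded to C2 and N6 bonded to C8, so two bonds form: N9-C2 and N6-C8. The ring closed in `N#CC[n:9]1[n:1][n:6][cH:8][c:2]1Br` has five atoms: N9, N1, N6, C8 and C2. Read around that ring, the cyanomethyl group on N9 and the bromine on C2 stand on neighbouring ring atoms, the hydrogen on C8 stands beside N6, and N1 and N6 carry no substituent. The C2-C8 bond, a triple bond in the alkyne, and the N9-N1 and N1-N6 bonds of the azide chain, each drawn double, all end up as ring bonds of the triazole. The step passes through one saddle point, at which the reacting atoms form a ring of five atoms.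

Energies are electronic, at B3LYP-D3(BJ)/def2-SVP; the barrier is counted from the complex of the two partners; each number in a solvent rests on single points at the gas-phase geometries and is set against the gas phase; 0.5 kcal/mol or less counts as about the same. The calculation finds for this step a barrier of 17.5 kcal/mol in the gas phase. Acetonitrile raises the barrier by 1.3 kcal/mol in the conductor-like model and raises it by 0.5 kcal/mol in SMD: the second counts as about the same as in the gas phase. Toluene raises the barrier by 0.7 kcal/mol in the conductor-like model and lowers it by 0.4 kcal/mol in SMD: the second counts as about the same as in the gas phase. Of the two solvents in the conductor-like model, acetonitrile gives the higher barrier, by 0.6 kcal/mol. By charge is meant the IAO charge. The labelled atoms are the azide nitrogens N9, N1 and N6 and the alkyne carbons C2 and C8, at which N9-C2 and N6-C8 form and N9-N1, N1-N6 and C2-C8 become ring bonds. Signs aside, the labelled atoms bear 0.25 e less charge at the transition state than at the reactant end of the path. Of every 100 steps computed alike whose labelled atoms bear over 0.10 e less charge, signs aside, at the transition state, acetonitrile in the conductor-like model lowers the barrier in 31, leaves it about the same in 37 and raises it in 32: this step is one of the 32 with the higher barrier; in SMD acetonitrile leaves this step's barrier about the same.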